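The groups at the reacting atoms can be read off the reaction as drawn: `CC[C:3](=[CH2:2])[C:9](=[OH+])[C:6](C(F)(F)F)=[CH2:5]>>CC[C+:3]1[CH2:2][CH2:5][C:6](C(F)(F)F)=[C:9]1O`. The step drawn here, read from left to right, is a Nazarov cyclisation.

The reactant is a ketone protonated at its oxygen, and the molecule carries one positive charge, drawn on that oxygen. The carbonyl carbon, C9, holds this oxygen and two alkenyl arms. On one side stands C3, which bears an ethyl group and is doubly bonded to the methylene end C2. On the other side stands C6, which bears a trifluoromethyl group and is doubly bonded to the methylene end C5. The two arms thus differ in the group on the carbon next to C9; the methylene ends C2 and C5 carry hydrogens alone. In the reactant, these two ends are four bonds apart along the chain C2, C3, C9, C6, C5.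

One bond forms in this step: C2-C5, between the two methylene ends. C2-C3 drops to a single bond, and C6-C5 drops to a single bond. C9-C6 rises to a double bond. The carbon-oxygen bond is drawn double on the left and single on the right, and no bond is drawn as breaking.

What is new in the product, `CC[C+:3]1[CH2:2][CH2:5][C:6](C(F)(F)F)=[C:9]1O`, is the five-membered carbon ring that C2-C5 closes. C2 and C5 are now ring methylene groups. C3 bears the ethyl group and the formal positive charge. The ring double bond joins C6, with its trifluoromethyl group, to C9, which now bears a hydroxyl group.

In this class one molecule passes through the saddle point; level, geometries and harmonic frequencies: B3LYP-D3(BJ)/def2-SVP, gas phase; both barriers count from the reactant at its lowest located minimum. The energy that vibrations keep at absolute zero, the zero-point energy, differs between starting point and saddle point: that difference is added. The barrier goes from 14.8 kcal/mol in electronic energy to 13.7 kcal/mol with zero-point energy: by -1.1 kcal/mol. Over 133 counted reactions of the class: a median of -0.8 kcal/mol, -1.0 kcal/mol to -0.5 kcal/mol for four in five. Taking 0.8 kcal/mol off the electronic barrier of each of these reactions gave the one with zero-point energy to within 0.3 kcal/mol in at least four cases in five: the margin to keep. Here: 14.0 kcal/mol with the median correction, 13.7 kcal/mol by the calculation: 0.3 kcal/mol apart, inside the margin.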